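Two bonds have to be broken in `C[C@@H:3]1[CH:4]=[C:7](C(F)(F)F)[CH2:9][C:6]1=[O:2]>>C/[CH:3]=[CH:4]/[C:7](C(F)(F)F)=[CH2:9].[C-:6]#[O+:2]`, C3-C6 and C9-C6, and no pair of atoms that stands apart on the left is joined on the right. As drawn, from left to right, this step is a cheletropic loss of carbon monoxide from a cyclic ketone to a diene. The reactant is a five-membered carbocycle with one ketone group, one carbon-carbon double bond and one stereocentre. C6 is the ketone carbon, doubly bonded to O2 and held in the ring by C3 and C9. C3 is the stereocentre and carries a methyl group and one hydrogen. C9 is a methylene carbon, C4 carries one hydrogen, and C7 carries the trifluoromethyl group and is doubly bonded to C4. Two molecules stand on the product side: the open-chain diene `[CH2:9]=[C:7](/[CH:4]=[CH:3]/C)C(F)(F)F` and carbon monoxide `[C-:6]#[O+:2]`, the latter drawn with a negative formal charge on C6 and a positive one on O2. C6-O2 rises to a triple bond. C3-C4 rises to a double bond, C7-C9 rises to a double bond, and C4-C7 drops to a single bond. The new C3-C4 double bond is drawn trans, and the stereocentre at C3 is gone. A reaction energy is the difference between the separate, relaxed molecules of the two sides; all energies are electronic energies in the gas phase; the two levels differ in how the energy is computed, not in the structures: the geometries are those of B3LYP-D3(BJ)/def2-SVP. This step's reaction energy is 28.5 kcal/mol at B3LYP-D3(BJ)/def2-SVP and 22.3 kcal/mol at B3LYP-D3(BJ)/def2-TZVP: the reaction energy shifts by -6.2 kcal/mol. Among the 454 steps counted for this class, the same change of level shifts the reaction energy by -6.3 kcal/mol in the median, by -6.9 kcal/mol to -5.6 kcal/mol in eight of ten; this step is among those counted and lies inside that span. For a further step of this class, the reaction energy at B3LYP-D3(BJ)/def2-TZVP is estimated as the one at B3LYP-D3(BJ)/def2-SVP less 6.3 kcal/mol, allowing 0.7 kcal/mol, as far as that span reaches from the median; that margin is on the change of level alone. On this step: 28.5 kcal/mol less 6.3 kcal/mol gives 22.2 kcal/mol, where B3LYP-D3(BJ)/def2-TZVP gives 22.3 kcal/mol, 0.1 kcal/mol away, inside the margin.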